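When this azide gives off dinitrogen, in what order do its bonds change, and how high is the barrier?

Good question, and we can take it slowly. Let us begin at the reactant end of the path, with the molecule as drawn, and write the whole step down: `O=C[C:8]1([C:1](=O)[N:5]=[N+:3]=[N-:2])CC1>>[N:2]#[N:3].O=C[C:8]1([N:5]=[C:1]=O)CC1`. Read the left side atom by atom. There is a three-membered ring of carbons, and one of its corners is C8. That corner carries two groups. One is a formyl group, drawn the same on both sides. The other is the carbonyl carbon C1, which holds its oxygen and is joined to a chain of three nitrogens: N5 on C1, then N3 with a formal plus charge, then N2 with a formal minus charge. N5 has no bond to C8 on this side.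

Now read the right side. The chain has come apart: N2 and N3 leave as a molecule of their own, `[N:2]#[N:3]`. What remains is `O=[C:1]=[N:5][C:8]1(C=O)CC1`, in which C8 is bonded to N5, N5 is bonded to C1, and C1 still holds its oxygen. Compare the two sides and the list of changes writes itself. Two bonds must break: C8-C1 and N5-N3. One new bond forms: C8-N5. C1-N5 rises to a double bond, and N3-N2 rises to the triple bond of the departing dinitrogen. Put in one line, the ring carbon C8 has changed partners, from C1 to N5. The step drawn here, read from left to right, is a Curtius rearrangement.

That drawing leaves three things open. Where on the path does the transition state lie? How high is it? And do the bonds change together or one after the other? For these we need the calculation. The level is B3LYP-D3(BJ)/def2-SVP in the gas phase and the energies are given in electronic energy, unless something else is named; a barrier is counted from the minimum at the reactant end of the path. The bond orders are of Wiberg's kind, in the IAO basis.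

Take a point near the start of the stretch in which the bonds change, and look at the three bonds around C8 and N5: the new one and the two that must break. At 2% of the stretch of the path in which the bonds change the electronic energy at B3LYP-D3(BJ)/def2-SVP in the gas phase is 17.2 kcal/mol above the minimum at the reactant end of the path, with C8-N5 at 2.37 Å (bond order 0.02), C8-C1 at 1.53 Å (0.93), N5-N3 at 1.39 Å (1.26).

From that point, follow the energy up to the top of the climb. Where does the top lie? The transition state comes at 26% of the stretch of the path in which the bonds change. Judged by how far the bond changes have come, the transition state is early. And how high is it? The climb comes out as a barrier in electronic energy above the minimum at the reactant end of the path at B3LYP-D3(BJ)/def2-SVP in the gas phase that comes to 40.2 kcal/mol. Beside it stands a barrier in electronic energy above the minimum at the reactant end of the path at ωB97M-V/def2-TZVP//B3LYP-D3(BJ)/def2-SVP in the gas phase that comes to 31.6 kcal/mol.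

Now to the order of the bonds, the part you asked about. Along the path the bonds change in one stage. Within that stage, take N5-N3 and set it beside the new bond C8-N5 and beside C8-C1. Along the path C8-N5 lags behind N5-N3, and along the path C8-C1 lags behind N5-N3. One pair remains: the two bonds at C8. Along the path C8-C1 and C8-N5 change together. Where does each of the three reach the middle of its change? N5-N3 reaches half of its change at 18% of the stretch of the path in which the bonds change; C8-N5 reaches half of its change at 49% of that stretch; C8-C1 reaches half of its change at 48% of that stretch.

Then look at C8 once more, at its bond to C1 and its bond to N5, and at the distance from N5 to N3. At 49% of the stretch of the path in which the bonds change the electronic energy at B3LYP-D3(BJ)/def2-SVP in the gas phase is 26.0 kcal/mol above the minimum at the reactant end of the path, with C8-N5 at 1.85 Å (bond order 0.50), C8-C1 at 1.69 Å (0.50), N5-N3 at 2.17 Å (0.08). The point at 49% of that stretch is not the path's end: its energy stands 69.8 kcal/mol above the minimum at the product end of the path. The step carries a -43.8 kcal/mol reaction energy in electronic energy between the minima at the two ends of the path at B3LYP-D3(BJ)/def2-SVP in the gas phase. This step's reaction energy is better taken from ωB97M-V/def2-TZVP, which on the same geometries gives -51.6 kcal/mol.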